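How high is the barrier of this step, and how does that number depend on the starting point of the count and on the level of theory?

The reactant is `CS[C:7](=[S:8])[O:1][c:3]1cccc(F)c1`. C7 carries three heteroatoms: S8, drawn double; O1, drawn single; and the sulfur of a methylthio group. O1 links C7 to the ring carbon C3, and the ring bears a fluorine meta to C3. The product is `CS[C:7]([S:8][c:3]1cccc(F)c1)=[O:1]`. Here S8 stands on C3, O1 is drawn double to C7, and the methylthio group is still in its place on C7. The atoms O1, C7 and S8 form a chain, and the ring sits on one end of that chain in the reactant and on the other end in the product. Reading the two drawings against each other, C3-S8 forms and C3-O1 breaks. O1-C7 rises to a double bond, and C7-S8 drops to a single bond.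

As drawn, from left to right, this step is a 1,3 shift of an aryl group from oxygen to sulfur in O-aryl thiono compounds.

Three questions stay open. How high is the saddle point between these two minima? From which point is that height counted? How does the number respond when other levels are applied to the same structures?

The setting, unless another is named: electronic energy, ωB97M-V/def2-TZVP//B3LYP-D3(BJ)/def2-SVP, the gas phase, with a barrier measured from the reactant at its lowest located minimum. For this step the calculation finds a 41.2 kcal/mol barrier in electronic energy above the reactant at its lowest located minimum at ωB97M-V/def2-TZVP//B3LYP-D3(BJ)/def2-SVP in the gas phase.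

Now the starting point. One molecule enters the step, so the count begins at a minimum of that molecule. A second count starts on the path itself, and it yields a 41.2 kcal/mol barrier in electronic energy above the minimum at the reactant end of the path at ωB97M-V/def2-TZVP//B3LYP-D3(BJ)/def2-SVP in the gas phase.

Now the level of theory. Level after level on the same structures (the saddle point and the minima on both sides, from B3LYP-D3(BJ)/def2-SVP), the barrier in electronic energy above the reactant at its lowest located minimum in the gas phase reads 40.0 kcal/mol at B3LYP-D3(BJ)/def2-SVP, 43.1 kcal/mol at M06-2X/6-311+G(d,p), 41.4 kcal/mol at ωB97X-D/6-311+G(d,p) and 41.2 kcal/mol at ωB97M-V/def2-TZVP. Each of two of these levels can also be set against the level of the geometry. With B3LYP-D3(BJ)/def2-SVP as the reference, M06-2X/6-311+G(d,p)//B3LYP-D3(BJ)/def2-SVP gives a barrier, counted from the reactant at its lowest located minimum, that is 3.1 kcal/mol higher, in electronic energy in the gas phase. In the same way, with B3LYP-D3(BJ)/def2-SVP as the reference, ωB97X-D/6-311+G(d,p)//B3LYP-D3(BJ)/def2-SVP gives a barrier, counted from the reactant at its lowest located minimum, that is 1.4 kcal/mol higher, in electronic energy in the gas phase.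

Where does the step lead? The path ends with a -13.4 kcal/mol reaction energy in electronic energy between the minima at the two ends of the path at B3LYP-D3(BJ)/def2-SVP in the gas phase. The calculation also gives a -14.6 kcal/mol reaction energy in electronic energy between the minima at the two ends of the path at ωB97M-V/def2-TZVP//B3LYP-D3(BJ)/def2-SVP in the gas phase.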